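Start with the groups on the reacting atoms. In the diene `C[C:3]([CH:6]=[CH2:8])=[CH2:7]`, C3 carries a methyl group, C6 carries only hydrogen, and C7 and C8 are the two methylene ends. In the second molecule, `O=C[CH:5]=[CH2:2]`, C5 bears the aldehyde group and C2 is a plain methylene end.

Which bonds must change to reach `C[C:3]1=[CH:6][CH2:8][C@@H:5](C=O)[CH2:2][CH2:7]1`? C8-C5 forms and C7-C2 forms. C8-C6, C3-C7 and C5-C2 each drop to a single bond, while C6-C3 rises to a double bond. The product as drawn is a six-membered carbon ring in which the carbon with the aldehyde group and the carbon with the methyl group stand opposite each other.

What does the saddle point look like? The reacting atoms form a ring of six atoms there, the arrangement is endo, and the diene is s-cis. This structure, like the minima on both sides, was optimised at B3LYP-D3(BJ)/def2-SVP in the gas phase. Every other level named below is a single point on those structures.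

How high is the barrier, and how does its value depend on the level chosen? A convention has to be fixed before any energy appears: barriers are counted from the separated molecules; unless something else is named they are given in electronic energy, in the gas phase, at B3LYP-D3(BJ)/def2-SVP.

What does each of the other levels do to the barrier of the geometry's own level? Taking the levels one by one, going from B3LYP-D3(BJ)/def2-SVP to M06-2X/def2-TZVP//B3LYP-D3(BJ)/def2-SVP, in electronic energy in the gas phase, raises the barrier, counted from the separated molecules, by 6.6 kcal/mol.

For the next level in the series, going from B3LYP-D3(BJ)/def2-SVP to ωB97M-V/def2-TZVP//B3LYP-D3(BJ)/def2-SVP, in electronic energy in the gas phase, raises the barrier, counted from the separated molecules, by 7.6 kcal/mol.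

Two levels remain, which share a name in their first part and differ in the basis set. With the one basis set, going from B3LYP-D3(BJ)/def2-SVP to ωB97X-D/6-311+G(d,p)//B3LYP-D3(BJ)/def2-SVP, in electronic energy in the gas phase, raises the barrier, counted from the separated molecules, by 6.5 kcal/mol.

With the other basis set, going from B3LYP-D3(BJ)/def2-SVP to ωB97X-D/def2-TZVP//B3LYP-D3(BJ)/def2-SVP, in electronic energy in the gas phase, raises the barrier, counted from the separated molecules, by 7.9 kcal/mol.

Where do the barriers themselves stand? In the same order of levels, keeping the structures of the saddle point and of the minima on both sides as B3LYP-D3(BJ)/def2-SVP gave them, the barrier in electronic energy above the separated molecules in the gas phase is 8.5 kcal/mol at B3LYP-D3(BJ)/def2-SVP, 15.0 kcal/mol at M06-2X/def2-TZVP, 16.1 kcal/mol at ωB97M-V/def2-TZVP, 15.0 kcal/mol at ωB97X-D/6-311+G(d,p) and 16.4 kcal/mol at ωB97X-D/def2-TZVP.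

What is the energy of the whole step, from the two separate molecules to the ring product? The geometry's own level yields a -45.2 kcal/mol reaction energy in electronic energy between the separate, relaxed molecules of the two sides at B3LYP-D3(BJ)/def2-SVP in the gas phase.

The single points come in the order used above. The calculation gives a -43.6 kcal/mol reaction energy in electronic energy between the separate, relaxed molecules of the two sides at M06-2X/def2-TZVP//B3LYP-D3(BJ)/def2-SVP in the gas phase, and then a -45.3 kcal/mol reaction energy in electronic energy between the separate, relaxed molecules of the two sides at ωB97M-V/def2-TZVP//B3LYP-D3(BJ)/def2-SVP in the gas phase.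

The last two levels give a -46.5 kcal/mol reaction energy in electronic energy between the separate, relaxed molecules of the two sides at ωB97X-D/6-311+G(d,p)//B3LYP-D3(BJ)/def2-SVP in the gas phase and a -45.2 kcal/mol reaction energy in electronic energy between the separate, relaxed molecules of the two sides at ωB97X-D/def2-TZVP//B3LYP-D3(BJ)/def2-SVP in the gas phase.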